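Start at the reactant end, with the two molecules drawn side by side, as in a scheme for a ring synthesis. One is `CC(=O)[N-:4]/[N+:2](C)=[N:8]/C`, a chain of three nitrogens. N4 at one end carries the acetyl group and is drawn with a minus sign. N2 in the middle carries a methyl group and is drawn with a plus sign. N8 at the other end carries the second methyl group and is tied to N2 by a double bond. The other molecule is plain acetylene, `[CH:3]#[CH:6]`, with C3 and C6 joined by a triple bond.

Now look at what has to come out. The product `CC(=O)[N:4]1[N:2](C)[N:8](C)[CH:3]=[CH:6]1` is a five-membered ring. Going round it, N4 is joined to N2, N2 to N8, N8 to C3, C3 to C6, and C6 back to N4. Two bonds form for that: N8-C3 closes one side of the ring and N4-C6 closes the other. N8-N2 drops to a single bond, and the triple bond C3-C6 ends up as the double bond of the ring. In the drawn product neither the minus sign nor the plus sign remains. The acetyl group stays on N4, and the methyl groups stay on N2 and N8. The two alkyne carbons each carry one hydrogen, in the starting molecule and in the ring.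

To see how the new bonds come along, I want bond orders as well as lengths. By bond order is meant the Wiberg bond order in the IAO basis. What does anyone planning this ring closure want to know? Where on the path does the transition state lie? How high is the climb to it? And do N8-C3 and N4-C6 change together or one after the other?

Now for the energies. Unless something else is named, an energy here is an electronic energy at B3LYP-D3(BJ)/def2-SVP in the gas phase, and a barrier is counted from the complex of the two partners. The place to look on the way up is the pair of distances between the ends of the nitrogen chain and the alkyne carbons. At 24% of the stretch of the path in which the bonds change the electronic energy at B3LYP-D3(BJ)/def2-SVP in the gas phase is 12.6 kcal/mol above the complex of the two partners, with N8-C3 at 2.35 Å (bond order 0.16), N4-C6 at 2.33 Å (0.15).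

The next thing to find is the top of the climb. The transition state comes at 41% of the stretch of the path in which the bonds change, and judged by how far the bond changes have come, the transition state is early. For planning, its height is the number to hold on to. The calculation arrives at a barrier of 15.1 kcal/mol in electronic energy above the complex of the two partners at B3LYP-D3(BJ)/def2-SVP in the gas phase. A second reading of the same step comes to a barrier of 19.8 kcal/mol in electronic energy above the complex of the two partners at ωB97M-V/def2-TZVP//B3LYP-D3(BJ)/def2-SVP in the gas phase.

Back to the two new bonds at that top. N8-C3 and N4-C6 are about equally far along at the transition state. Each of them also has its own midpoint on the path. N8-C3 is half changed at 56% of the stretch of the path in which the bonds change, and N4-C6 is half changed at 58% of that stretch. Is there a resting place along the way, some intermediate one might hope to catch? The path runs in one stage.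

The last look goes to the product end of the stretch, at the same two bonds in the ring. At 96% of the stretch of the path in which the bonds change the electronic energy at B3LYP-D3(BJ)/def2-SVP in the gas phase is 37.2 kcal/mol below the complex of the two partners, with N8-C3 at 1.48 Å (bond order 1.05), N4-C6 at 1.57 Å (0.95).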